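`c1ccccc1-c1n[c:1]([cH:2]c(n1)-c1ccccc1)[NH:4][C:5](=[O:7])[C:6](C)(C)[CH3:3]`

A: The bond that moves is C5-N4, in this amide: `c1ccccc1-c1n[c:1]([cH:2]c(n1)-c1ccccc1)[NH:4][C:5](=[O:7])[C:6](C)(C)[CH3:3]`. No bond forms or breaks: this is a rotation around the bond from carbon to nitrogen in an N-aryl amide.

B: What sits at each end of that bond?

A: C5 holds the carbonyl oxygen O7 and also C6, the central carbon of a tert-butyl group, with C3 as one of its methyl groups. N4 holds the hydrogen H4 and also C1, a member of a pyrimidine ring that carries phenyl groups. Beside C1 in that ring lie a ring nitrogen and C2, which bears a hydrogen. Coordinates and energies were taken from the neural network potential OrbMol v2.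

B: The drawing leaves the arrangement open. Which neighbour of N4 faces O7 at each stage of the turn?

A: At the start C1 stands on the side of O7, and at the end H4 does. The torsion angle O7-C5-N4-H4 is about 170° at the start, 82° at the saddle and about 10° at the end. The torsion O7-C5-N4-C1 passes from about -5° through -62° at the saddle point to about -150°.

B: And how do those neighbours lie halfway round?

A: At the transition state C1 and H4 straddle the carbonyl plane and lean toward O7.

B: Does the bond itself stretch on the way, and does the nitrogen keep its shape or fold?

A: At the saddle point C5-N4 comes to 1.46 Å; it is 1.39 Å at the start and 1.40 Å at the end. The sum of the three bond angles at N4 reads about 350° at the saddle point, against 360° at the start and 358° at the end.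

B: What about the carbonyl group beside it?

A: At the start C5-O7 is 1.21 Å, at the transition state 1.20 Å, at the end 1.21 Å.

B: Do the tert-butyl group and the pyrimidine ring stay put while all this happens?

A: C6-C5 turns as well on the way. The dihedral angle C3-C6-C5-O7 moves from about 80° through 120° in the transition state to about -150°. N4-C1 turns as well on the way.

B: What does the whole turn cost, and how do the end points compare?

A: Barriers start from the first minimum, as gas-phase electronic energy. The turn climbs a barrier of 6.2 kcal/mol. The path was followed from one starting conformer. Counted from the start, the final form is 1.2 kcal/mol higher. From the final form, the molecule faces a return barrier of 5.0 kcal/mol.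

B: What stands behind these energies?

A: OrbMol v2 imitates ωB97M-V with def2-TZVPD.

B: Does the bond have another way round?

A: Only one of the two paths over the top was followed.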